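`C[C:1](C)(OC(F)(F)F)[C:6](=O)[N:7]=[N+:5]=[N-:4]`

Which groups sit on the reacting atoms? C1 carries two methyl groups and a trifluoromethoxy group, bound through its oxygen, and its fourth bond runs to C6. C6 is a carbonyl carbon, and its remaining bond runs to N7, the nitrogen of the azide group that stands next to the carbonyl. The azide chain runs from N7 through N5 to N4. The reaction as drawn is `C[C:1](C)(OC(F)(F)F)[C:6](=O)[N:7]=[N+:5]=[N-:4]>>C[C:1](C)(OC(F)(F)F)[N:7]=[C:6]=O.[N:5]#[N:4]`.

The step drawn here, read from left to right, is a Curtius rearrangement.

What stands on each side? On the left is one molecule, the acyl azide `CC(C)(OC(F)(F)F)C(=O)N=[N+]=[N-]`. On the right are two separate molecules, the isocyanate `CC(C)(N=C=O)OC(F)(F)F` and dinitrogen `N#N`.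

Which bonds are new, and which are gone? C1-N7 is the new bond on the product side. C1-C6 breaks, and N7-N5 breaks. C1 passes from C6 to N7, and the pair N5 and N4 leaves as a molecule of its own.

What do the atoms left behind look like as drawn? C6-N7 rises to a double bond, and C6 stands between two double bonds, one to N7 and one to its oxygen. N5-N4 rises to a triple bond. The formal charges drawn on N5 and N4 in the azide are absent from dinitrogen.

Both levels are run on one set of geometries, from B3LYP-D3(BJ)/def2-SVP; the comparison is of electronic energies in the gas phase; a reaction energy is the difference between the separate, relaxed molecules of the two sides. At B3LYP-D3(BJ)/def2-SVP this step's reaction energy is -48.0 kcal/mol; at B3LYP-D3(BJ)/def2-TZVP it is -53.3 kcal/mol: a shift of -5.3 kcal/mol. Within the class, over 224 counted steps, the same change of level shifts the reaction energy by -4.8 kcal/mol in the median, by -5.4 kcal/mol to -4.5 kcal/mol in eight of ten; this step, one of those counted, lies inside that span. For a further step in this class, take 4.8 kcal/mol off the value at B3LYP-D3(BJ)/def2-SVP, and the result estimates its reaction energy at B3LYP-D3(BJ)/def2-TZVP, usually to within 0.6 kcal/mol, as far as that span reaches from the median; it is the shift's spread that the margin measures: how near either level comes to the true value is another matter. Worked on this step, -48.0 kcal/mol less 4.8 kcal/mol makes -52.8 kcal/mol; the value computed at B3LYP-D3(BJ)/def2-TZVP is -53.3 kcal/mol, a gap of 0.5 kcal/mol, inside the margin.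

How often such an estimate holds was counted on some computed cases of the class; for further cases it may hold less often.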